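Student: Can you walk me through this step, `C[C-:5]([CH:3]=[CH2:7])[N+:8]#[C:6]c1ccncc1>>C[C:5]1=[CH:3][CH2:7][C:6](c2ccncc2)=[N:8]1`?

Tutor: Gladly, and we will take it slowly, reading forward from the structures. Start at the reactant end of the path, with `C[C-:5]([CH:3]=[CH2:7])[N+:8]#[C:6]c1ccncc1`. Look at what each atom carries there. C5 holds the formal negative charge and bears a methyl group, N8 and the vinyl group, whose inner carbon is C3 and whose outer carbon is C7. N8 holds the formal positive charge; it is bonded to C5 and triple-bonded to C6. C6 carries the pyridine ring through the ring carbon opposite the ring nitrogen. Read along the open chain and you meet C7, C3, C5, N8 and C6, with C7 and C6 at its two ends.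

Now look across the arrow. The product `C[C:5]1=[CH:3][CH2:7][C:6](c2ccncc2)=[N:8]1` is neutral, and it holds a five-membered ring containing one nitrogen. Its ring runs through C5, C3, C7, C6 and N8 and back to C5. The methyl group and the pyridine ring stand on the same atoms as in the reactant.

As drawn, from left to right, this step is a 1,5-electrocyclisation of a C-vinyl nitrile ylide.

One bond forms in this step: C6-C7. As drawn, C3-C7 drops to a single bond, C5-C3 rises to a double bond, and C6-N8 goes from triple to double. C7 becomes a methylene carbon.

For what comes next, unless the sentence names something else, read every energy as electronic energy at B3LYP-D3(BJ)/def2-SVP in the gas phase and every barrier as measured from the minimum at the reactant end of the path. Bond orders are Wiberg bond orders in the IAO basis.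

Watch C6 and C7, the atoms of the new bond. In the calculation, the point at 25% of the stretch of the path in which the bonds change has an electronic energy at B3LYP-D3(BJ)/def2-SVP in the gas phase of 10.2 kcal/mol above the minimum at the reactant end of the path, with 2.55 Å for C6-C7 (bond order 0.23).

Where does the transition state lie on that stretch? 32% of the stretch of the path in which the bonds change lies before the transition state.

How high is the transition state? The calculation gives a barrier that comes to 10.6 kcal/mol above the minimum at the reactant end of the path, in electronic energy at B3LYP-D3(BJ)/def2-SVP in the gas phase. Beside it stands a barrier that comes to 8.3 kcal/mol above the minimum at the reactant end of the path, in electronic energy at ωB97M-V/def2-TZVP//B3LYP-D3(BJ)/def2-SVP in the gas phase.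

How far has the forming bond come at the transition state? At the transition state the forming bond stands at 24% of its change in bond order; under 40% counts as early and over 60% as late, so it is early; the per cent of the stretch measures something else, the place on the way.

And where on the stretch is the middle of the change in C6-C7? C6-C7 reaches half of its change at 51% of the stretch of the path in which the bonds change. The path runs in one stage.

Now take C6 and C7 again. The point at 98% of the stretch of the path in which the bonds change has an electronic energy at B3LYP-D3(BJ)/def2-SVP in the gas phase of 31.2 kcal/mol below the minimum at the reactant end of the path, with 1.67 Å for C6-C7 (bond order 0.96).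

From the point at 98% of that stretch the energy has 14.6 kcal/mol yet to fall to the minimum at the product end of the path. This step has, in the calculation, a reaction energy of -45.8 kcal/mol between the minima at the two ends of the path, in electronic energy at B3LYP-D3(BJ)/def2-SVP in the gas phase. B3LYP-D3(BJ)/def2-SVP puts this step's reaction energy too high: on the same geometries ωB97M-V/def2-TZVP gives -54.3 kcal/mol.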